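The bonds to be made in `CC(=O)/[CH:7]=[N+:2](/C)[O-:3].c1cc([C:9]#[CH:4])ccn1>>CC(=O)[C@H:7]1[N:2](C)[O:3][C:9](c2ccncc2)=[CH:4]1` are C7-C4 and O3-C9. Nothing is drawn as breaking: C7-N2 drops to a single bond, and C4-C9 drops to a double bond. As drawn, from left to right, this step is a 1,3-dipolar cycloaddition of a nitrone to an alkyne.

What does the product look like? C7, N2, O3, C9 and C4 stand in a five-membered ring. C7 carries the acetyl group, N2 its methyl group, and C9 the pyridine ring, attached through the carbon opposite the ring nitrogen.

Where was the saddle point found? Its structure and the minima on both sides were optimised at B3LYP-D3(BJ)/def2-SVP in gas phase, and every other level named below is a single point on those structures. In the optimised saddle point the reacting atoms form a ring of five atoms, and the arrangement is s-trans: the carbonyl group on C7 has its oxygen on the side of its bond to C7 away from the double bond C7-N2.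

How high is that saddle point at the level of its own geometry, and where does the product lie? The level is B3LYP-D3(BJ)/def2-SVP in the gas phase, the energies are given in electronic energy and a barrier is counted from the separated molecules, unless something else is named. For the climb, the calculation gives a barrier that comes to 7.4 kcal/mol above the separated molecules, in electronic energy at B3LYP-D3(BJ)/def2-SVP in the gas phase. The whole step comes with a -48.3 kcal/mol reaction energy between the separate, relaxed molecules of the two sides, in electronic energy at B3LYP-D3(BJ)/def2-SVP in the gas phase.

What does a single point at B3LYP/6-31G(d) give on these structures? The saddle point now carries a barrier that comes to 14.9 kcal/mol above the separated molecules, in electronic energy at B3LYP/6-31G(d)//B3LYP-D3(BJ)/def2-SVP in the gas phase. For the whole step there is a -42.3 kcal/mol reaction energy between the separate, relaxed molecules of the two sides, in electronic energy at B3LYP/6-31G(d)//B3LYP-D3(BJ)/def2-SVP in the gas phase. Going from B3LYP-D3(BJ)/def2-SVP to B3LYP/6-31G(d)//B3LYP-D3(BJ)/def2-SVP, in electronic energy in the gas phase, raises the barrier, counted from the separated molecules, by 7.5 kcal/mol.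

And a single point at ωB97X-D/def2-TZVP? Here the saddle point carries a barrier that comes to 14.0 kcal/mol above the separated molecules, in electronic energy at ωB97X-D/def2-TZVP//B3LYP-D3(BJ)/def2-SVP in the gas phase. The whole step comes with a -48.3 kcal/mol reaction energy between the separate, relaxed molecules of the two sides, in electronic energy at ωB97X-D/def2-TZVP//B3LYP-D3(BJ)/def2-SVP in the gas phase. Going from B3LYP-D3(BJ)/def2-SVP to ωB97X-D/def2-TZVP//B3LYP-D3(BJ)/def2-SVP, in electronic energy in the gas phase, raises the barrier, counted from the separated molecules, by 6.6 kcal/mol.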